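The step to read is `CC(=O)[C@@H]1C[N:2]([Si:8](C)(C)C)[C:4]1=[O:1]>>CC(=O)[C@@H]1C[N:2]=[C:4]1[O:1][Si:8](C)(C)C`. A trimethylsilyl group sits on the ring nitrogen N2, and the neighbouring ring atom C4 bears the carbonyl oxygen O1. The ring carbon on the other side of C4 carries an acetyl group, and this group keeps all its bonds as drawn. The drawn ring has four atoms. As drawn, from left to right, this step is a 1,3-shift of a silyl group from nitrogen to oxygen. Si8-O1 forms and Si8-N2 breaks. N2-C4 rises to a double bond, and C4-O1 drops to a single bond.

The forecaster pictured silicon as five-coordinate between N2 and O1. It reasoned that silicon would tolerate such bridging and that the amide framework would hold both partners close. The forecaster expected a cost from the acute angle at silicon and from giving up amide stabilization as the carbonyl turned into an imine. It judged these costs against that tolerance for its estimate of the barrier. For the energy of the product, the forecaster reasoned that a silicon-oxygen bond would be stronger than a silicon-nitrogen bond and would favour the product. It expected the lactam nitrogen to be a poor donor to the carbonyl, which would weaken the reactant side. The forecaster thought that a carbon-nitrogen double bond inside the small ring would add angle cost and that the lost carbon-oxygen double bond would count against the product. It concluded that the product would lie above the reactant.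

For the numbers, the level is ωB97M-V/def2-TZVP//B3LYP-D3(BJ)/def2-SVP in the gas phase and the energies are given in electronic energy, unless something else is named; a barrier is counted from the reactant at its lowest located minimum. The calculation gives a barrier in electronic energy above the reactant at its lowest located minimum at ωB97M-V/def2-TZVP//B3LYP-D3(BJ)/def2-SVP in the gas phase that comes to 37.0 kcal/mol. The blind forecast of 28.0 kcal/mol for the barrier in electronic energy above the reactant at its lowest located minimum at ωB97M-V/def2-TZVP//B3LYP-D3(BJ)/def2-SVP in the gas phase came out 9.0 kcal/mol too low.

Zero-point energy comes next, with a barrier in electronic energy with zero-point energy above the reactant at its lowest located minimum at ωB97M-V/def2-TZVP//B3LYP-D3(BJ)/def2-SVP in the gas phase that comes to 36.3 kcal/mol. Going from electronic energy to electronic energy with zero-point energy at B3LYP-D3(BJ)/def2-SVP in the gas phase moves the barrier, counted from the reactant at its lowest located minimum, by 0.7 kcal/mol, which counts as about the same. Enthalpy then brings a barrier in enthalpy above the reactant at its lowest located minimum at ωB97M-V/def2-TZVP//B3LYP-D3(BJ)/def2-SVP in the gas phase that comes to 35.9 kcal/mol. The free energy of activation is the difference in Gibbs free energy between the saddle point and the reactant, the quantity that enters the rate of a step. The harmonic treatment yields a barrier in free energy (harmonic, 1 atm) above the reactant at its lowest located minimum at ωB97M-V/def2-TZVP//B3LYP-D3(BJ)/def2-SVP in the gas phase that comes to 37.1 kcal/mol. Going from electronic energy to free energy (harmonic, 1 atm) at B3LYP-D3(BJ)/def2-SVP in the gas phase moves the barrier, counted from the reactant at its lowest located minimum, by 0.1 kcal/mol, which counts as about the same. The treatment of the low modes brings a barrier in free energy (low modes after Grimme, 1 atm) above the reactant at its lowest located minimum at ωB97M-V/def2-TZVP//B3LYP-D3(BJ)/def2-SVP in the gas phase that comes to 36.9 kcal/mol. A change of standard state leads to a barrier in free energy (harmonic, 1 M) above the reactant at its lowest located minimum at ωB97M-V/def2-TZVP//B3LYP-D3(BJ)/def2-SVP in the gas phase that comes to 37.1 kcal/mol and a barrier in free energy (low modes after Grimme, 1 M) above the reactant at its lowest located minimum at ωB97M-V/def2-TZVP//B3LYP-D3(BJ)/def2-SVP in the gas phase that comes to 36.9 kcal/mol.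

The count may also begin elsewhere. The end of the path offers a zero of its own, with a barrier in electronic energy above the minimum at the reactant end of the path at ωB97M-V/def2-TZVP//B3LYP-D3(BJ)/def2-SVP in the gas phase that comes to 37.0 kcal/mol.

The step ends at a 10.1 kcal/mol reaction energy in electronic energy between the minima at the two ends of the path at ωB97M-V/def2-TZVP//B3LYP-D3(BJ)/def2-SVP in the gas phase. Next stands a 10.1 kcal/mol reaction energy in electronic energy between the separate, relaxed molecules of the two sides at ωB97M-V/def2-TZVP//B3LYP-D3(BJ)/def2-SVP in the gas phase. The step also shows a 14.5 kcal/mol reaction energy in electronic energy between the minima at the two ends of the path at B3LYP-D3(BJ)/def2-SVP in the gas phase. The blind forecast of 6.0 kcal/mol for the reaction energy in electronic energy between the separate, relaxed molecules of the two sides at ωB97M-V/def2-TZVP//B3LYP-D3(BJ)/def2-SVP in the gas phase came out 4.1 kcal/mol too low.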